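`C[C:9]#[N+:6][CH-:3][C:7](Oc1ccccc1)=[C:5](C)[CH3:8]>>C/[CH:9]=[N:6]/[CH:3]=[C:7](/Oc1ccccc1)[C:5](C)=[CH2:8]`

`CCC(=O)[C:7]([CH-:3][N+:6]#[C:9]C)=[C:5](C)[CH3:8]>>CCC(=O)/[C:7](=[CH:3]/[N:6]=[CH:9]/C)[C:5](C)=[CH2:8]`

As drawn, from left to right, either reaction is a [1,6] shift of hydrogen from a methyl group, cis to the dipole on the far carbon of the vinyl group, to the nitrile carbon of a C-vinyl nitrile ylide, giving a 2-azatriene.

The phenoxy member and the propanoyl member share one reacting chain of six heavy atoms: C8, C5, C7, C3, N6 and C9. In each reactant, C9 is the nitrile carbon, carries a methyl group and is joined to N6, which bears the formal positive charge. C3 carries one hydrogen and the formal negative charge, and it links N6 to C7. C7 is double-bonded to C5, and C5 carries two methyl groups, one of which is C8 with its hydrogen H8. In both reactions, H8-C9 forms and H8-C8 breaks in the same step. C8-C5 rises to a double bond, C7-C3 rises to a double bond, and C5-C7 drops to a single bond. The one group that is changed sits on C7. In the phenoxy member, C7 bears an oxygen atom linked to a phenyl ring; in the propanoyl member, it bears a carbonyl carbon linked to an ethyl group. C7 is an end of C7-C3 and of C5-C7, and it lies two bonds from C8 and three bonds from C9. Each product is uncharged as drawn: C8 is a terminal methylene carbon, C5 keeps its remaining methyl group, and C9 holds the former H8 beside its methyl group and is double-bonded to N6.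

Electronic energy and the level B3LYP-D3(BJ)/def2-SVP apply to every barrier here; for either member a barrier is the height above the reactant at its lowest located minimum; a gap is called only where it is larger than 1.0 kcal/mol; the energies in both media rest on the geometries optimised in the gas phase.

The barriers in the gas phase are 13.4 kcal/mol for the phenoxy member and 8.6 kcal/mol for the propanoyl member; the propanoyl member's is the lower by 4.8 kcal/mol.

In a conductor-like polarizable continuum model of toluene the calculation gives 14.0 kcal/mol for the phenoxy member and 9.1 kcal/mol for the propanoyl member; between the two lies a gap of 4.9 kcal/mol, the propanoyl member being the lower.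

The barriers move by +0.6 kcal/mol for the phenoxy member and by +0.5 kcal/mol for the propanoyl member between the gas phase and the conductor-like model of toluene; the propanoyl member's barrier less the phenoxy member's makes a gap of -4.8 kcal/mol before the change and of -4.9 kcal/mol after, a move of 0.1 kcal/mol.

Across 162 counted pairs of 148 reactions in this class, the median size of a barrier's move is 0.6 kcal/mol, that of a gap's move 0.1 kcal/mol; 0.3 kcal/mol or less is the move of eight gaps in ten; the order that is called in the gas phase, in 55 pairs, stands in the conductor-like model of toluene in 50, is turned round in none and is too close to call in 5; this pair is one of those counted.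

For a further pair of this class, the estimate of the gap in the conductor-like model of toluene is the gap in the gas phase, to within 0.3 kcal/mol in eight cases of ten; a barrier by itself moves by 0.6 kcal/mol in the median, at least twice as far as a gap (0.1 kcal/mol); how true the continuum model is lies outside these numbers.

For this pair the gap's move is 0.1 kcal/mol: within the 0.3 kcal/mol that covers eight cases of ten; the order of the two holds, with the propanoyl member the lower in the gas phase as in the conductor-like model of toluene.

How often such an estimate holds was counted on some computed cases of the class; for further cases it may hold less often.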